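Which bonds have to be made and broken in `O=[C:8]1[CH2:2][C@:4](c2ccccc2F)(C(F)(F)F)[O:9]1>>O=[C:8]=[O:9].Fc1ccccc1[C:4](C(F)(F)F)=[CH2:2]`? Two bonds break, C2-C8 and C4-O9, and no bond forms between atoms that were apart at the start. What happens to the atom pairs that stay joined? C2-C4 rises to a double bond, and O9-C8 rises to a double bond.

Now read the reactant, `O=[C:8]1[CH2:2][C@:4](c2ccccc2F)(C(F)(F)F)[O:9]1`, atom by atom. The four-membered ring holds C8, C2, C4 and O9. C8 is the carbonyl carbon of the ring, and it carries one oxygen outside the ring. C2 is a methylene carbon that links C8 to C4. C4 carries four different groups: C2, O9, a phenyl ring with a fluorine ortho to the point of attachment, and a trifluoromethyl group. O9 links C4 back to C8.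

Walk round the ring and you find that all four of its bonds change: two break, and two rise to double bonds. What comes away? C8 leaves with both of its oxygens as carbon dioxide, `O=[C:8]=[O:9]`. What stays behind? C2 and C4 remain as the alkene `[CH2:2]=[C:4](c1ccccc1F)C(F)(F)F`, with a methylene end at C2 and both substituents on C4. C4 is a stereocentre in the reactant and stops being one in the alkene. The carbonyl oxygen outside the ring keeps its double bond to C8, and the fluorinated groups keep all their bonds. One molecule becomes two, and the ring is gone.

How high is the barrier to pulling this ring apart?

Each number in a solvent rests on single points at the gas-phase geometries, in electronic energy at B3LYP-D3(BJ)/def2-SVP, and is set against the gas phase; the barrier is counted from the minimum at the reactant end of the path; up to 0.5 kcal/mol counts as about the same. For this step the calculation gives a barrier of 35.5 kcal/mol in the gas phase. Acetonitrile lowers the barrier by 3.9 kcal/mol in the conductor-like model and lowers it by 3.4 kcal/mol in SMD. Toluene lowers the barrier by 1.9 kcal/mol in the conductor-like model and lowers it by 1.6 kcal/mol in SMD. In the conductor-like model the barrier comes out 2.0 kcal/mol lower in acetonitrile than in toluene. By charge is meant the IAO charge. The labelled atoms are C2, C4, C8 and O9, the ring atoms of the reactant as drawn, and the bonds that change at them are C2-C8 and C4-O9, which break, and C2-C4 and O9-C8, which rise to double bonds. The labelled atoms bear 0.22 e more charge, whatever its sign, at the transition state than at the reactant end of the path. In every 100 steps computed alike whose labelled atoms bear over 0.10 e more charge, signs aside, at the transition state, acetonitrile in the conductor-like model lowers the barrier in 64, raises it in 16 and leaves it about the same in 20: this step belongs to the 64 with the lower barrier; in SMD acetonitrile lowers this step's barrier. B3LYP-D3(BJ)/def2-SVP puts this step's gas-phase barrier too low: on the same geometries ωB97M-V/def2-TZVP gives 44.1 kcal/mol.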